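What barrier does the step `CC(=O)N(C)c1ccc([C:7]2=[CH:1][C:9](=[O:6])[C:4](=[O:5])[O:3]2)cc1>>CC(=O)N(C)c1ccc([C:7]([CH:1]=[C:9]=[O:6])=[O:3])cc1.[C-:4]#[O+:5]` have, what lengths do its two breaking bonds reach at the transition state, and where on the path does that state sit?

The forecaster could see the structures, the bonds that change, the level and the medium; it could see no number of the calculation. As drawn, from left to right, this step is a loss of carbon monoxide from a furan-2,3-dione to an alpha-oxoketene. The reactant holds a five-membered ring. Its atoms run O3, C4, C9, C1, C7 and back to O3. C4 carries the carbonyl oxygen O5, C9 carries the carbonyl oxygen O6, and C7 carries an aryl ring with an amide nitrogen in the para position. The bonds O3-C4 and C4-C9 break, so C4 leaves with O5 as carbon monoxide. In the chain that remains, O3-C7 rises to a double bond, C9-C1 rises to a double bond and C1-C7 drops to a single bond; in the departing fragment, C4-O5 rises to a triple bond.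

The forecaster judged C4-C9 to be the weaker of the two breaking bonds, a single bond between two electron-poor carbonyl carbons. It expected that bond to stretch the furthest. The forecaster reasoned that O3-C4 would stretch only moderately. It reasoned that this bond would keep some ester character and would be helped by the carbonyl growing at C7. The forecaster argued that the para amide nitrogen would donate electron density toward C7 and would lower the barrier somewhat. It reasoned that the price of breaking a ring carbon-carbon bond would remain, with the ketene and the carbonyl only partly gained. The forecaster concluded that the transition state would sit midway between reactant and product. It reasoned that one bond would be well on its way, while the other would be only moderately stretched and the departing fragment would still be clearly attached.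

Turning to the computed energies, unless something else is named, an energy here is an electronic energy at ωB97M-V/def2-TZVP on geometries from B3LYP-D3(BJ)/def2-SVP in the gas phase, and a barrier is counted from the reactant at its lowest located minimum. Across the whole step the calculation has a 14.0 kcal/mol reaction energy in electronic energy between the separate, relaxed molecules of the two sides at ωB97M-V/def2-TZVP//B3LYP-D3(BJ)/def2-SVP in the gas phase. The climb to the transition state comes out as a 27.8 kcal/mol barrier in electronic energy above the reactant at its lowest located minimum at ωB97M-V/def2-TZVP//B3LYP-D3(BJ)/def2-SVP in the gas phase. The blind forecast of 31.0 kcal/mol for the barrier in electronic energy above the reactant at its lowest located minimum at ωB97M-V/def2-TZVP//B3LYP-D3(BJ)/def2-SVP in the gas phase came out 3.2 kcal/mol too high.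

Next come the two breaking bonds. The reactant end of the path has an O3-C4 distance of 1.39 Å at the reactant end of the path and a C4-C9 distance of 1.56 Å. The transition state has an O3-C4 distance of 2.07 Å at the transition state, and the forecast of 1.75 Å for O3-C4 came out 0.32 Å too short. The other breaking bond has a C4-C9 distance of 2.08 Å, and the forecast of 2.05 Å for C4-C9 came out 0.03 Å too short, which counts as a hit.

What do the bond orders say about this structure? Bond orders are Wiberg bond orders in the IAO basis and charges are IAO charges, at B3LYP-D3(BJ)/def2-SVP. Among the breaking bonds, the bond order of O3-C4 at the transition state, 0.25, is smaller than that of C4-C9, 0.35. The remaining ring atoms carry an O3-C7 bond order of 1.55 at the transition state, a C1-C7 bond order of 1.20 and a C9-C1 bond order of 1.45. The two carbonyl groups of the ring show a C9-O6 bond order of 1.95 and a C4-O5 bond order of 2.39.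

How does the charge sit on the atoms of the breaking bonds? On C4, the carbon that leaves, the calculation has 0.47 e on C4 at the reactant end of the path and 0.27 e on C4 at the transition state. O3 carries -0.32 e on O3 at the reactant end of the path and -0.42 e on O3 at the transition state. C9 carries 0.29 e on C9 at the reactant end of the path and 0.43 e on C9 at the transition state.

What motion crosses the saddle point? The optimised structure has a single imaginary frequency of 256i cm-1. O3-C4 makes up 35% of the stretching of the two breaking bonds in the imaginary mode, and C4-C9 makes up 65% of the stretching of the two breaking bonds in the imaginary mode. The path runs in one stage, and along the path O3-C4 changes before C4-C9. The two breaking bonds have a synchronicity of 0.88 at the transition state.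

How far have those two bonds come? O3-C4 stands at 76% of its change in bond order at the transition state, and C4-C9 stands at 60% of its change in bond order. At the transition state, C4-C9 is less advanced than O3-C4. On average the two breaking bonds stand at 68% of their change in bond order at the transition state. As to the look of the transition state, the blind forecast that the transition state would be central does not hold: the transition state is late.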